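Two five-membered aromatic rings share one carbon-nitrogen bond in `c1(Cc2nn3c([n:1][c:2](-[c:7]4[c:8]([Cl:6])cc(Cl)c[cH:3]4)[c:5]3[Br:9])s2)ccc(Cl)cc1`. One of them holds a sulfur atom and two nitrogen atoms, and its carbon atom away from the fusion carries a methylene bridge to a chlorophenyl ring. The other is an imidazole ring that contains N1, C2 and C5, and its atom C2 carries a dichlorophenyl ring through the single bond C2-C7. Behind structures and energies stands OrbMol v2 (a neural network potential). The moving part is that single bond, about which the dichlorophenyl ring turns against the fused pair, while the chlorobenzyl arm stays several bonds away at the opposite end of the molecule. No bond forms or breaks: this is the passage of two linked aromatic rings through one plane. On the imidazole side, the ring neighbours of C2 are N1 and C5; on the other side, the ring neighbours of C7 are C3 and C8. The second chlorine of the dichlorophenyl ring sits opposite C7, on the line of the axis. Of the four atoms beside the axis, C8 bears a chlorine, C3 bears a hydrogen, C5 bears a bromine and N1 is bare.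

The drawing leaves several matters open. How far from one plane do the two rings lie at rest? Which atoms meet during the passage, and how tight do those contacts become? Does the frame around the axis give way? What does the turn cost, and do its two ends differ in energy?

In the flat form C5 lines up with C3, and N1 with C8. A second flat form, C5 beside C8, was left out. The path has three points: before the turn, at the saddle point and after the turn. At the saddle point the twist about C2-C7 comes to 0°; it is about 60° before the turn and about 60° after the turn. The torsion angle C5-C2-C7-C8 is 180° in the transition structure. One contact lies on each flank of the axis. Where C5 passes C3, Br9···H3 closes to 2.51 Å in the transition state. Where N1 passes C8, the nearest approach is N1···Cl6 at 2.88 Å. The frame around the axis supplies the next answer. C2-C7 passes from 1.47 Å through 1.48 Å in the transition structure to 1.47 Å. The angle C2-C7-C8 goes from 122° through 125° at the saddle to 122°. The energies complete the walk. Gas-phase electronic energy is meant, counted from the first minimum. The passage demands a climb of 5.8 kcal/mol to the saddle point. The barrier comes from one starting conformer. End minus start is 0.2 kcal/mol, too little to call one the lower. The potential imitates ωB97M-V in def2-TZVPD.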